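`CC(C)(C)/[CH:2]=[CH:3]/[CH2:4][SiH:6](C)C>>CC(C)(C)[C@H:2]([SiH:6](C)C)[CH:3]=[CH2:4]`

`C[SiH:6](C)[CH2:4]/[CH:3]=[CH:2]/c1cccc([N+](=O)[O-])c1>>C[SiH:6](C)[C@H:2](c1cccc([N+](=O)[O-])c1)[CH:3]=[CH2:4]`

Each of the two reactions drawn here, read from left to right, is a 1,3-silyl shift of an allylsilane.

The two drawings differ at one place only: the group on C2 is a tert-butyl group in the tert-butyl member and a 3-nitrophenyl group in the 3-nitrophenyl member. Everything else is common to the two starting molecules. Each is an alkene with C2 and C3 as its doubly bonded carbons. C3 carries C4, a methylene carbon, and C4 carries Si6, a silicon with two methyl groups and one hydrogen. The double bond is drawn trans, with C4 and the group on C2 on opposite sides. In the tert-butyl member the group is a quaternary carbon with three methyl groups; in the 3-nitrophenyl member it is a benzene ring joined to C2 through one ring carbon, with a nitro group meta to that carbon. In each case the group stands directly on an atom that takes on a new bond, with C3 between it and C4.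

In both reactions Si6-C2 forms and Si6-C4 breaks. C3-C2 drops to a single bond, and C4-C3 rises to a double bond. Each product is an isomer of its starting molecule: C3 and C4 now make a terminal vinyl group on C2, and C2 carries a hydrogen, the dimethylsilyl group, the vinyl group and the group that tells the members apart. C2 is a stereocentre, drawn as one enantiomer in each product.

Two barriers that lie 1.0 kcal/mol or less apart count as too close to call; every barrier below is computed at B3LYP-D3(BJ)/def2-SVP in the gas phase; one set of geometries, from B3LYP-D3(BJ)/def2-SVP, serves both kinds of energy, and the harmonic frequencies come from there too; for either member a barrier is the height above the reactant at its lowest located minimum; for the free energies every molecule counts as an ideal gas at 1 atm and 298.15 K.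

In electronic energy the barrier is 52.1 kcal/mol for the tert-butyl member and 46.9 kcal/mol for the 3-nitrophenyl member; the gap is 5.2 kcal/mol, and the lower barrier is the 3-nitrophenyl member's.

The tert-butyl member's barrier stands at 52.7 kcal/mol and the 3-nitrophenyl member's at 47.5 kcal/mol in free energy; between the two lies a gap of 5.2 kcal/mol, the 3-nitrophenyl member being the lower.

The barriers move by +0.6 kcal/mol for the tert-butyl member and by +0.6 kcal/mol for the 3-nitrophenyl member between electronic energy and free energy: taken as the 3-nitrophenyl member's barrier less the tert-butyl member's, the gap is -5.2 kcal/mol before the change and after, the same to the tenth.

Among 257 counted pairs that 198 reactions of the class form, the sizes of the moves have these medians: 0.4 kcal/mol for a barrier, 0.3 kcal/mol for a gap; for eight of ten gaps the move is 0.6 kcal/mol or less; the order that is called in electronic energy, in 166 pairs, stands in free energy in 153, is turned round in none and is too close to call in 13; this pair is one of those counted.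

Where a further pair of the class comes in, carry the gap over from electronic energy to free energy unchanged and allow 0.6 kcal/mol, which covers eight cases of ten; a barrier by itself moves by 0.4 kcal/mol in the median, more than a gap (0.3 kcal/mol) but less than twice as far; these numbers are on the change of the kind of energy alone, not on how true the harmonic treatment is.

For this pair the gap's move is 0.0 kcal/mol: within the 0.6 kcal/mol that covers eight cases of ten; the pair's order holds: the 3-nitrophenyl member has the lower barrier in electronic energy and in free energy.

How often such an estimate holds was counted on some computed cases of the class; for further cases it may hold less often.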